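I begin with the drawing: `C[c:7]1[n:1][n:5][cH:2][n:3][n:4]1.CC(C)C[CH:9]=[CH2:11]>>CC(C)C[C@@H:9]1[C@@H:2]2[N:5]=[N:1][C@@:7](C)([N:4]=[N:3]2)[CH2:11]1`. C7 carries a methyl group. C2 carries only a hydrogen. The ring has six atoms, and four of them are nitrogen. On the alkene, C9 carries the isobutyl group and C11 is the methylene end.

As drawn, from left to right, this step is a Diels-Alder reaction of an azine with an alkene.

Two bonds form: C7-C11 and C2-C9. So the isobutyl-bearing carbon joins the ring carbon with the hydrogen, and the methylene end joins the ring carbon with the methyl group. C11-C9 drops to a single bond. N1-N5 rises to a double bond. N4-N3 rises to a double bond.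

What would the structures alone promise? The forecaster reasoned that the ring was a strongly electron-poor diene. It thought the alkyl group would donate only weakly, and it concluded that the alkene would not be especially nucleophilic. The methyl group on C7 should raise the ring's unoccupied orbital slightly and modestly disfavour the approach. The forecaster argued that this pairing would set the height of the barrier. It reasoned that two new carbon-carbon single bonds for one carbon-carbon double bond would make the step exothermic.

I commit to values now. Energies are given in electronic energy at ωB97M-V/def2-TZVP//B3LYP-D3(BJ)/def2-SVP in the gas phase, unless something else is named, and a barrier is counted from the separated molecules.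

How high is the barrier? The calculation gives a barrier of 12.7 kcal/mol in electronic energy above the separated molecules at ωB97M-V/def2-TZVP//B3LYP-D3(BJ)/def2-SVP in the gas phase. On the height of that climb, the blind forecast of 24.0 kcal/mol for the barrier in electronic energy above the separated molecules at ωB97M-V/def2-TZVP//B3LYP-D3(BJ)/def2-SVP in the gas phase lies 11.3 kcal/mol over the calculated value.

I keep the same geometries and change the level. With the saddle point and the minima on both sides kept as optimised at B3LYP-D3(BJ)/def2-SVP, the barrier in electronic energy above the separated molecules in the gas phase comes to 8.9 kcal/mol at B3LYP-D3(BJ)/def2-SVP, 17.7 kcal/mol at B3LYP/6-31G(d), 9.6 kcal/mol at M06-2X/6-311+G(d,p) and 12.7 kcal/mol at ωB97M-V/def2-TZVP.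

Now the shifts. Going from B3LYP-D3(BJ)/def2-SVP to B3LYP/6-31G(d)//B3LYP-D3(BJ)/def2-SVP, in electronic energy in the gas phase, raises the barrier, counted from the separated molecules, by 8.8 kcal/mol. Going from B3LYP-D3(BJ)/def2-SVP to M06-2X/6-311+G(d,p)//B3LYP-D3(BJ)/def2-SVP, in electronic energy in the gas phase, moves the barrier, counted from the separated molecules, by 0.7 kcal/mol, which counts as about the same.

Where does the step lead? The path ends at a -22.4 kcal/mol reaction energy in electronic energy between the minima at the two ends of the path at ωB97M-V/def2-TZVP//B3LYP-D3(BJ)/def2-SVP in the gas phase. The path also shows a -17.5 kcal/mol reaction energy in electronic energy between the minima at the two ends of the path at B3LYP-D3(BJ)/def2-SVP in the gas phase. The two sides also show a -26.5 kcal/mol reaction energy in electronic energy between the separate, relaxed molecules of the two sides at ωB97M-V/def2-TZVP//B3LYP-D3(BJ)/def2-SVP in the gas phase. The blind forecast of -24.0 kcal/mol for the reaction energy in electronic energy between the separate, relaxed molecules of the two sides at ωB97M-V/def2-TZVP//B3LYP-D3(BJ)/def2-SVP in the gas phase lies 2.5 kcal/mol over the calculated value.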